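The reaction `[H]/N=[C:6](/[NH2:4])[C:5](N)(N)O>>N[CH:5](N)O.N=[C:6]=[NH:4]` starts from a chain of two linked carbons: C5 carries two amino groups and a hydroxyl group, and C6 carries an imino group and the amino nitrogen N4, which holds H4 and one further hydrogen. A class here gathers steps in which the same bonds change; in this step a carbon-hydrogen bond forms, a carbon-carbon bond breaks, a hydrogen-nitrogen bond breaks and a carbon-nitrogen single bond becomes a double bond; its fellow members are steps that start from one molecule, from two public data sets, recomputed here. The sorting looks at the changing bonds and at which of them share an atom, at nothing beyond in the molecule; the members hold up to 9 non-hydrogen atoms. C5 is a saturated carbon with four neighbours: the two amino nitrogens, the hydroxyl oxygen and C6. C6 has three neighbours as drawn, with a double bond to the imino nitrogen and single bonds to N4 and C5. N4 and C5 are both attached to C6, so H4 stands on an atom one bond from C6, and the carbon that takes it up is also one bond from C6. The step is a fragmentation in which one molecule gives two. C5-C6 breaks, N4-H4 breaks, C5-H4 forms, and C6-N4 rises to a double bond. At the saddle point the reacting atoms C5, C6, N4 and H4 form a ring of four atoms. One product, `N[CH:5](N)O`, is diaminomethanol, where C5 now bears the former H4 in place of C6. The other, `N=[C:6]=[NH:4]`, is a carbodiimide, where C6 has two double bonds to nitrogen and no carbon neighbour, and N4 keeps one hydrogen. In this class one molecule passes through the saddle point; its barriers here are measured from the minimum at the reactant end of the path, at B3LYP-D3(BJ)/def2-SVP, on that level's own geometries and harmonic frequencies, the gas ideal at 1 atm, 298.15 K. To the electronic barrier are added the changes in zero-point energy and thermal enthalpy and the entropy term, which is minus the temperature times the change in entropy. This step's barrier goes from 94.9 kcal/mol in electronic energy to 87.7 kcal/mol in free energy: by -7.2 kcal/mol. A lone molecule gives up neither its translation nor much of its rotation on the way up, so the entropy term stays small: -1.0 kcal/mol. Over 163 counted steps of the class: a median correction of -5.2 kcal/mol, -7.4 kcal/mol to -3.5 kcal/mol for four in five; this step's correction lies inside that range. The rule to carry over: electronic barrier less 5.2 kcal/mol gives the barrier in free energy, within 2.2 kcal/mol for at least four in five counted steps. Here: 94.9 kcal/mol less 5.2 kcal/mol leaves 89.7 kcal/mol, against 87.7 kcal/mol computed: 2.0 kcal/mol apart, inside the margin.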